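`[H]/[N:9]=[C:7](/[O:1]C)[C:5](C)=[C:4]=[NH:6]`

Two bonds carry the event: O1-C4 forms and C7-O1 breaks. In the reactant `[H]/[N:9]=[C:7](/[O:1]C)[C:5](C)=[C:4]=[NH:6]` the methoxy oxygen O1 sits on C7, which also bears the imine nitrogen N9 and is joined to the methyl-bearing carbon C5. On the other side of C5 stands C4, drawn with double bonds to C5 and to N6. In the product `[H]/[N:6]=[C:4](\[O:1]C)[C:5](C)=[C:7]=[NH:9]` the roles of the two ends are exchanged: O1 now sits on C4, and C7 is the carbon with double bonds to C5 and N9. As drawn, C5-C4 drops to a single bond and C7-C5 rises to a double bond. At the saddle point the reacting atoms form a ring of four atoms, O1, C4, C5 and C7.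

What has to be known before any height is quoted? The convention has to be fixed, and it is this: what follows is electronic energy at B3LYP-D3(BJ)/def2-SVP in the gas phase wherever nothing else is named, with each barrier counted from the minimum at the reactant end of the path.

How high is the saddle point at the level where the geometries were optimised? The calculation finds a 39.3 kcal/mol barrier in electronic energy above the minimum at the reactant end of the path at B3LYP-D3(BJ)/def2-SVP in the gas phase. How do the two ends of the path compare in energy? Between them lies a 2.0 kcal/mol reaction energy in electronic energy between the minima at the two ends of the path at B3LYP-D3(BJ)/def2-SVP in the gas phase.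

A barrier is a barrier at some level. What happens when the same structures are re-evaluated elsewhere? The single points of the second level yield a 39.8 kcal/mol barrier in electronic energy above the minimum at the reactant end of the path at B3LYP/def2-SVP//B3LYP-D3(BJ)/def2-SVP in the gas phase, along with a 1.9 kcal/mol reaction energy in electronic energy between the minima at the two ends of the path at B3LYP/def2-SVP//B3LYP-D3(BJ)/def2-SVP in the gas phase. Set against the starting value, in electronic energy in the gas phase, the change from B3LYP-D3(BJ)/def2-SVP to B3LYP/def2-SVP//B3LYP-D3(BJ)/def2-SVP moves the barrier, counted from the minimum at the reactant end of the path, by 0.5 kcal/mol, which counts as about the same.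

And the third level? Here the computed values are a 42.2 kcal/mol barrier in electronic energy above the minimum at the reactant end of the path at M06-2X/def2-TZVP//B3LYP-D3(BJ)/def2-SVP in the gas phase and a 2.1 kcal/mol reaction energy in electronic energy between the minima at the two ends of the path at M06-2X/def2-TZVP//B3LYP-D3(BJ)/def2-SVP in the gas phase. How does the height of the saddle point respond? Computed on the same structures, in electronic energy in the gas phase, the change from B3LYP-D3(BJ)/def2-SVP to M06-2X/def2-TZVP//B3LYP-D3(BJ)/def2-SVP raises the barrier, counted from the minimum at the reactant end of the path, by 2.9 kcal/mol.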